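Bonds to make in `O=[C:5]=[CH:6]Cl.C1CC([CH:8]=[O:4])C1>>O=[C:5]1[C@H:6](Cl)[C@@H:8](C2CCC2)[O:4]1`: C6-C8 and C5-O4.

As drawn, from left to right, this step is a [2+2] cycloaddition of a ketene with a carbonyl compound to a beta-lactone.

No bond breaks outright: C6-C5 drops to a single bond, and C8-O4 drops to a single bond. On the left stands chloroketene, `O=[C:5]=[CH:6]Cl`. Its C5 is the central ketene carbon, double-bonded to C6 on one side and to an unlabelled oxygen on the other; C6 is the end carbon and carries chlorine and one hydrogen. The other partner is cyclobutanecarbaldehyde, `[O:4]=[CH:8]C1CCC1`. Its aldehyde carbon C8 carries one hydrogen and the cyclobutane ring, and O4 is the aldehyde oxygen. On the right stands one molecule, `O=[C:5]1[O:4][C@H:8](C2CCC2)[C@H:6]1Cl`, a beta-lactone with a cyclobutyl group and a chlorine on neighbouring ring carbons. The four-membered ring holds three carbons and one oxygen. In it C5 is the carbonyl carbon, bonded to the ring oxygen O4; C6 has chlorine, hydrogen, C5 and C8 around it; C8 has hydrogen, the cyclobutyl group, C6 and O4. Both C6 and C8 are stereocentres in the drawn product, and the drawing fixes the configuration at each.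

Electronic energies in the gas phase are used throughout; only the level of the energy changes: the geometries are those of B3LYP-D3(BJ)/def2-SVP; a reaction energy is the difference between the separate, relaxed molecules of the two sides. This step's reaction energy is -38.0 kcal/mol at M06-2X/def2-TZVP and -39.5 kcal/mol at ωB97M-V/def2-TZVP; that is a shift of -1.5 kcal/mol. For this class (383 counted steps), the median shift is -1.7 kcal/mol and eight of ten fall between -2.2 kcal/mol and -1.2 kcal/mol; this step, one of those counted, lies inside that span. On a further step of the class, the reaction energy at ωB97M-V/def2-TZVP is estimated as the one at M06-2X/def2-TZVP less 1.7 kcal/mol; the margin is 0.5 kcal/mol, as far as that span reaches from the median; the margin is on the shift between the two levels alone, not on how accurate either level is. Worked on this step, -38.0 kcal/mol less 1.7 kcal/mol makes -39.7 kcal/mol, against -39.5 kcal/mol at ωB97M-V/def2-TZVP, a gap of 0.2 kcal/mol, inside the margin.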